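`C[C:8](C)=[CH2:9].C=[CH:5][N:3](C)C`

The bonds of this step change in a ring of four atoms at the saddle point: N3, C5, C8 and C9. The reaction as drawn is `C[C:8](C)=[CH2:9].C=[CH:5][N:3](C)C>>C=[CH:5][C:8](C)(C)[CH2:9][N:3](C)C`.

The class of this step gathers steps that start from two molecules, drawn from a public data set and recomputed at one level, in each of which, as here, a carbon-carbon bond forms, a carbon-nitrogen bond forms, a carbon-nitrogen bond breaks and a carbon-carbon double bond becomes a single bond. In the steps of one class the same bonds change and the same ones share an atom; the members have at most 10 non-hydrogen atoms.

What are the two molecules? One is `[CH2:9]=[C:8](C)C`, an alkene: C8 carries two methyl groups and C9 is a methylene end, with a double bond between them. The other is `C=[CH:5][N:3](C)C`, an enamine: N3 carries two methyl groups and is joined to C5, and C5 carries one hydrogen and a double bond to an unlabelled methylene end.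

Which bonds change between these atoms? C5-C8 forms between the enamine carbon that bears nitrogen and the alkene carbon that bears the methyl groups. N3-C9 forms between the nitrogen and the methylene end of the alkene. N3-C5 breaks, and C8-C9 drops to a single bond.

What is new in the product? In `C=[CH:5][C:8](C)(C)[CH2:9][N:3](C)C`, the two molecules are one open chain. C8 now bears C5 and C9 beside its two methyl groups, C5 is bonded to C8 in place of N3, and N3 bears C9 beside its own two methyl groups.

In this class two molecules meet at the saddle point; its barriers here are measured from the separated molecules, at B3LYP-D3(BJ)/def2-SVP, gas phase, on that level's own geometries and harmonic frequencies. No vibration is ever at rest; what all of them keep at absolute zero is the zero-point energy, and its change enters the barrier. This step's barrier goes from 60.0 kcal/mol in electronic energy to 60.8 kcal/mol with zero-point energy: by +0.8 kcal/mol. Among 210 steps of this class the correction runs from +0.3 kcal/mol to +1.9 kcal/mol in four cases of five, with +1.1 kcal/mol as its median; the step told here lies inside that range. On a further step of the class add 1.1 kcal/mol to the electronic barrier and keep a margin of 0.8 kcal/mol: that held in at least four of five counted steps. This step's own sum, 61.1 kcal/mol, misses the computed 60.8 kcal/mol by 0.3 kcal/mol: inside the margin.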